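I start with what is drawn. Partner A is `CO[c:2]1[cH:6][cH:9][cH:4]o1`, which bears C2, C4, C6 and C9, and partner B is `[CH2:5]=[CH:1][N+](=O)[O-]`, which bears C1 and C5. The whole step is `CO[c:2]1o[cH:4][cH:9][cH:6]1.O=[N+]([O-])[CH:1]=[CH2:5]>>CO[C@:2]12O[C@H:4]([CH:9]=[CH:6]1)[C@H:1]([N+](=O)[O-])[CH2:5]2`. C2 carries a methoxy group and sits next to the ring oxygen. C4 sits on the other side of that oxygen and carries only hydrogen. On the alkene, C1 bears the nitro group and C5 is a methylene end.

Now the bonds. C2-C5 forms. C4-C1 forms. C6-C9 rises to a double bond. C5-C1 drops to a single bond, and so do C2-C6 and C4-C9. The reacting atoms close a ring of six atoms, and the arrangement is endo.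

What would one expect from the structures alone? The forecaster reasoned that the methoxy group pushes electron density toward C4. It thought the nitro group would leave C5 as the poorest carbon in electrons. The forecaster argued that neither new bond joins the best giving carbon to the best taking carbon, and it expected this mismatch to cost energy. The forecaster judged both molecules reactive enough that the barrier should stay moderate. For the geometry, it expected C4 to reach C1 closely. The bond to the methoxy-bearing C2 should form reluctantly, in the forecaster's view. The forecaster concluded that C4-C1 would be the bond further along.

I move to the saddle point. How long are the two forming bonds there? In the optimised structure, C4-C1 at the transition state, 2.20 Å, is longer than C2-C5, 2.05 Å. On C2-C5: the blind forecast of 2.42 Å for C2-C5 at the transition state is 0.37 Å longer than the calculated value. The forecast of 2.18 Å for C4-C1 is 0.02 Å shorter than the calculated value and counts as a hit.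

How far has each bond come? I fix the conventions: the charges are IAO charges and the bond orders are of Wiberg's kind, in the IAO basis, at B3LYP-D3(BJ)/def2-SVP. By bond order, C2-C5 stands at 48% of its change in bond order at the transition state, and C4-C1 stands at 39% of its change in bond order. Regarding which of the two has advanced, the blind forecast that C4-C1 would be further along than C2-C5 at the transition state has the numbers leaning against it: they put C2-C5 ahead, though not by enough on every measure for a firm call. Where between the two ends does this point lie? The saddle point is central.

Which partner gives electrons? I look at the orbitals: the gap from the HOMO of partner A to the LUMO of partner B at B3LYP-D3(BJ)/def2-SVP, 2.8 eV, is smaller than the gap from the HOMO of partner B to the LUMO of partner A at B3LYP-D3(BJ)/def2-SVP, 8.9 eV. In the charge count, partner A has given up 0.24 e of charge at the transition state.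

Now the height. For the energies, the level is ωB97M-V/def2-TZVP//B3LYP-D3(BJ)/def2-SVP in the gas phase and the energies are given in electronic energy, unless something else is named; a barrier is counted from the separated molecules. The calculation finds a barrier in electronic energy above the separated molecules at ωB97M-V/def2-TZVP//B3LYP-D3(BJ)/def2-SVP in the gas phase that comes to 14.6 kcal/mol. Where does the step end? It ends with a reaction energy in electronic energy between the separate, relaxed molecules of the two sides at ωB97M-V/def2-TZVP//B3LYP-D3(BJ)/def2-SVP in the gas phase that comes to -20.8 kcal/mol. As for the height, the blind forecast of 16.0 kcal/mol for the barrier in electronic energy above the separated molecules at ωB97M-V/def2-TZVP//B3LYP-D3(BJ)/def2-SVP in the gas phase lies 1.4 kcal/mol over the calculated value and counts as a hit.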